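Bonds to settle in `COc1ccc([C:8]2=[N:4][C@@H:9](C)[CH2:1]2)cc1>>COc1ccc([C:8](/[N:4]=[CH:9]/C)=[CH2:1])cc1`: C1-C9 breaks, C1-C8 rises to a double bond, N4-C9 rises to a double bond, and C8-N4 drops to a single bond. That is the whole list, and no new bond forms: one bond is lost, and the other three changes are changes of order between atoms that stay joined.

Reactant as drawn: a four-membered ring of three carbons and one nitrogen, with one double bond in it. Walking round it, C8 carries the para-methoxyphenyl group and is double-bonded to N4. N4 is single-bonded to C9, the stereocentre, which carries the methyl group and one hydrogen. C9 is joined to C1, the ring methylene, and C1 is joined to C8. C1-C9 is the ring bond across from C8-N4, and the two share no atom.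

Arrow bookkeeping: two electron pairs move, the extra pair of the C8-N4 double bond and the pair of the C1-C9 single bond, and they land as the extra bonds of C1-C8 and N4-C9.

Product as drawn: an open chain running C1, C8, N4, C9, an azadiene with a double bond at each end. C1 is now a terminal methylene, the aryl group is still on C8, and N4 stands between C8 and C9. C9 carries one hydrogen and the methyl group and is no longer a stereocentre, and the methyl group and C8 are drawn trans across the N4-C9 double bond.

What remains is the height of the saddle point between these two structures.

No structure was relaxed in a solvent: each number there rests on single points at the gas-phase geometries and is set against the gas phase; energies are electronic, at B3LYP-D3(BJ)/def2-SVP, the barrier counted from the minimum at the reactant end of the path; 0.5 kcal/mol or less counts as about the same.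

In the calculation the ring opening has a barrier of 32.4 kcal/mol in the gas phase.

In acetonitrile the conductor-like model raises the barrier by 0.1 kcal/mol and SMD raises it by 0.9 kcal/mol: the first counts as about the same as in the gas phase.

In toluene the conductor-like model leaves the barrier unchanged to the tenth of a kcal/mol and SMD raises it by 0.8 kcal/mol: the first counts as about the same as in the gas phase.

In the conductor-like model the barrier comes out about the same in acetonitrile and in toluene: 0.1 kcal/mol apart.

By charge is meant the IAO charge.

The labelled atoms are C1, C8, N4 and C9, the ring atoms of the reactant as drawn; at them C1-C9 breaks, C1-C8 rises to a double bond, N4-C9 rises to a double bond, and C8-N4 drops to a single bond.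

At the transition state the labelled atoms bear about as much charge, signs aside, as at the reactant end of the path.

Of every 100 steps computed alike whose labelled atoms bear about as much charge, signs aside, at the transition state, acetonitrile in the conductor-like model lowers the barrier in 48, leaves it about the same in 35 and raises it in 17: this step is one of the 35 with about the same barrier; in SMD acetonitrile raises this step's barrier.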